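As drawn, `C=C[C:2]([CH:9]=[CH2:5])=[O:4].C1[CH:1]=[CH:6]1>>C=C[C:2]1=[CH:9][CH2:5][C@@H:1]2C[C@@H:6]2[O:4]1` brings a carbonyl group flanked by two vinyl groups to a three-membered ring that holds a double bond. The step drawn here, read from left to right, is a hetero-Diels-Alder reaction of a heterodiene with an alkene. The heterodiene runs O4, C2, C9, C5: its ends are the carbonyl oxygen O4 and the terminal methylene carbon C5, and the inner carbon C2 carries the second vinyl group as a substituent. The alkene is the ring double bond C1-C6 of cyclopropene; C1 and C6 each bear one hydrogen and share the ring methylene group. Two bonds form: C5-C1 and O4-C6. C1-C6, C2-O4 and C5-C9 each drop to a single bond, and C9-C2 rises to a double bond. At the saddle point the reacting atoms form a ring of six atoms, endo in shape. The product has a new six-membered ring, fused at C1 and C6 to the three-membered ring: O4 now bridges C2 and C6, and C5 bridges C9 and C1. B3LYP-D3(BJ)/def2-SVP for energies, geometries and harmonic frequencies alike, ideal gases at 298.15 K and 1 atm each; in this class two molecules meet at the saddle point, and barriers count from the separated molecules. A free energy of activation holds more than the electronic barrier: the changes in zero-point energy and thermal enthalpy, and the entropy change times minus the temperature. The electronic barrier of this step, 4.3 kcal/mol, becomes 18.0 kcal/mol in free energy: the correction amounts to +13.7 kcal/mol. +13.2 kcal/mol is the entropy term by itself: where two molecules moved and turned freely, one unit does so at the saddle point, and the rest has become vibration. The class is counted over 153 steps: their median correction is +14.6 kcal/mol, and four in five of them fall between +13.8 kcal/mol and +15.5 kcal/mol; the step told here lies under that range. With only the electronic barrier of a further step in hand: add 14.6 kcal/mol, keep 0.9 kcal/mol as margin; at least four of five counted steps lay inside. Here: 18.9 kcal/mol by the sum, 18.0 kcal/mol by the calculation: 0.9 kcal/mol apart, inside the margin; the margin is the longer of that range's two sides from the median, so a step beyond the end nearer the median can still lie inside it.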